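`O=c1o[cH:9][cH:7][cH:5][cH:3]1.C/[CH:2]=[CH:6]/C>>C[C@@H:2]1[C@H:3]2C(=O)O[C@H:9]([CH:7]=[CH:5]2)[C@H:6]1C`

`O=c1o[cH:9][cH:7][cH:5][cH:3]1.CCOC(=O)/[CH:2]=[CH:6]/C>>CCOC(=O)[C@@H:2]1[C@H:3]2C(=O)O[C@H:9]([CH:7]=[CH:5]2)[C@H:6]1C`

As drawn, from left to right, either reaction is a Diels-Alder reaction of a 2-pyrone with an alkene.

The methyl member and the ethoxycarbonyl member share one diene partner, a six-membered unsaturated lactone whose ring holds one oxygen and a carbonyl carbon bonded to it. The remaining four ring atoms are the carbons C3, C5, C7 and C9, drawn with the double bonds C3-C5 and C7-C9; C3 is attached to the carbonyl carbon and C9 to the ring oxygen. Each alkene partner has the double bond C2-C6, with a methyl group on C6 and the substituents on C2 and C6 trans across it. In both reactions two bonds form, C3-C2 and C9-C6, and no bond breaks. C2-C6 drops to a single bond, as do C3-C5 and C7-C9, while C5-C7 rises to a double bond. The one group that is changed stands on C2, an atom that gains a bond: a methyl group in the methyl member, an ethoxycarbonyl group in the ethoxycarbonyl member, attached through its carbonyl carbon. Each product is a bridged bicyclic lactone. Its bridgeheads C3 and C9 are linked by three two-atom bridges: the lactone unit, C5-C7 and C2-C6. The group from C2 stays on that carbon in the product, and the methyl group stays on C6.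

The numbers compared are electronic energies at B3LYP-D3(BJ)/def2-SVP; gaps of 1.0 kcal/mol or less are left uncalled; both media use one set of geometries, optimised in the gas phase; either member's barrier starts from the separated molecules. In the gas phase the calculation gives 17.9 kcal/mol for the methyl member and 13.9 kcal/mol for the ethoxycarbonyl member: the two lie 4.0 kcal/mol apart, and the ethoxycarbonyl member has the lower barrier. For the methyl member the barrier in a conductor-like polarizable continuum model of acetonitrile is 18.0 kcal/mol, for the ethoxycarbonyl member it is 15.1 kcal/mol, a gap of 2.9 kcal/mol with the ethoxycarbonyl member as the lower. The barriers move by +0.1 kcal/mol for the methyl member and by +1.2 kcal/mol for the ethoxycarbonyl member between the gas phase and the conductor-like model of acetonitrile; the gap, the ethoxycarbonyl member's barrier less the methyl member's, goes from -4.0 kcal/mol to -2.9 kcal/mol: a move of 1.1 kcal/mol. Across 183 counted pairs of 132 reactions in this class, a barrier's move has a median size of 0.6 kcal/mol, a gap's move one of 0.6 kcal/mol, and eight of ten gaps move by no more than 1.2 kcal/mol; of the 132 pairs whose gap is called in the gas phase, the order in the conductor-like model of acetonitrile is the same in 114, the reverse in none and too close to call in 18; this pair is one of those counted. If a further pair of this class is in question, the estimate of the gap in the conductor-like model of acetonitrile is the gap in the gas phase, to within 1.2 kcal/mol in eight cases of ten; a single barrier moves no further here than a gap: 0.6 kcal/mol in the median against 0.6 kcal/mol; these numbers are on the change of medium alone, not on how true the continuum model is. For this pair the gap's move is 1.1 kcal/mol: within the 1.2 kcal/mol that covers eight cases of ten; the ethoxycarbonyl member has the lower barrier in the gas phase and in the conductor-like model of acetonitrile alike: the order holds.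

How often such an estimate holds was counted on some computed cases of the class; for further cases it may hold less often.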